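`O=[N+]([O-])c1ccc([C:5]2=[CH:9][CH:6]=[CH:7][CH2:3][S:4]2)cc1`

Look for S4-C3, S4-C5, C3-C7 and C6-C9 as you read the reaction, and ask which are broken and which are made: `O=[N+]([O-])c1ccc([C:5]2=[CH:9][CH:6]=[CH:7][CH2:3][S:4]2)cc1>>O=[N+]([O-])c1ccc([C:5](/[CH:9]=[CH:6]\[CH:7]=[CH2:3])=[S:4])cc1`. The step drawn here, read from left to right, is a six-electron ring opening of a 2H-thiopyran, in which the bond from sulfur to the saturated ring carbon breaks, to an open-chain thiocarbonyl compound with a cis middle double bond. Start with the left side. What kind of molecule do you have there? The reactant is a six-membered ring of one sulfur and five carbons. Going round from sulfur, you meet S4, C5, C9, C6, C7 and C3, and you close the ring at S4. C9-C5 and C7-C6 are drawn as double bonds. What sits on these atoms? C5 bears a phenyl ring with a nitro group at the para position, C3 bears two hydrogens, and C9, C6 and C7 bear one hydrogen each. S4 has its two ring neighbours and nothing else. Now take the right side. What do you have there? The product is an open chain running C3, C7, C6, C9, C5, with S4 on C5 as a thiocarbonyl sulfur and the para-nitrophenyl group as the other substituent of C5. Which bond is gone? S4-C3 breaks. Which bonds are new? No pair of atoms is joined on the right that was not joined on the left, and the new bonds are double bonds between old neighbours. S4-C5 rises to a double bond. C6-C9 rises to a double bond. C3-C7 rises to a double bond, and C3 is now a methylene end. C9-C5 drops to a single bond, and C7-C6 drops to a single bond. The comparison is of electronic energies in the gas phase; a reaction energy is the difference between the reactant and the product, each at its lowest located minimum; the geometries come from B3LYP-D3(BJ)/def2-SVP and stay the same at both levels. The reaction energy of this step is 19.0 kcal/mol at M06-2X/def2-TZVP, 19.5 kcal/mol at ωB97M-V/def2-TZVP, a shift of +0.5 kcal/mol. Over 290 counted steps of this class, the median shift is +1.4 kcal/mol and eight of ten fall between +0.8 kcal/mol and +1.7 kcal/mol; this step is among those counted and lies under that span. On a further step of the class, add 1.4 kcal/mol to the value at M06-2X/def2-TZVP, and the result estimates its reaction energy at ωB97M-V/def2-TZVP, usually to within 0.6 kcal/mol, that span's farthest reach from its median; it is the shift's spread that the margin measures: how near either level comes to the true value is another matter. This step by the rule: 19.0 kcal/mol plus 1.4 kcal/mol comes to 20.4 kcal/mol; at ωB97M-V/def2-TZVP the calculation gives 19.5 kcal/mol, 0.9 kcal/mol away, outside the margin.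

How often such an estimate holds was counted on some computed cases of the class; for further cases it may hold less often.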